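Which groups sit on the reacting atoms of `[CH:3]#[N+:1][S-:8].c1csc([CH:9]=[O:7])c1>>c1csc([C@H:9]2[CH:3]=[N:1][S:8][O:7]2)c1`?

The step drawn here, read from left to right, is a 1,3-dipolar cycloaddition of a nitrile sulfide to a carbonyl group. This way round is one of two ways in which these two partners could add; calculation alone does not settle which way such partners take in an experiment.

What does the nitrile sulfide carry? Its chain runs C3, N1, S8. C3 bears one hydrogen and is triple-bonded to N1; N1 carries the formal positive charge, and S8, at the other end of the chain, carries the formal negative charge.

What stands at the carbonyl group? C9 bears one hydrogen and is double-bonded to O7. Its third neighbour is a thiophene ring, joined through the ring carbon next to the ring sulfur.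

Which bonds change? Two bonds form: C3-C9 forms between the carbon end of the nitrile sulfide and the carbonyl carbon, and S8-O7 forms between its sulfur end and the carbonyl oxygen. C3-N1 drops to a double bond, and C9-O7 drops to a single bond.

What is new in the product? It holds a five-membered ring with no formal charge. C9 is now a stereocentre bearing the thiophene ring and its hydrogen; C3 bears its hydrogen and the ring's one double bond, to N1; O7 links C9 to S8.

On geometries from B3LYP-D3(BJ)/def2-SVP throughout: electronic energies in the gas phase, with barriers from the separated molecules. The barrier of this step: 20.9 kcal/mol at B3LYP/def2-SVP; 14.8 kcal/mol at B3LYP-D3(BJ)/def2-SVP; the move, -6.1 kcal/mol. Among the 52 steps of its class computed alike the median move is -7.7 kcal/mol; between -9.1 kcal/mol and -6.0 kcal/mol lie eight of ten: this step lies inside that span. The class's median added to the barrier at B3LYP/def2-SVP estimates the barrier at B3LYP-D3(BJ)/def2-SVP for a next step computed alike, 1.7 kcal/mol being the allowance: in the class itself that held for eight of ten or more of the steps. Before anything is added, this step's two barriers stand 6.1 kcal/mol apart; after the median is added the sum, 13.2 kcal/mol, stands 1.6 kcal/mol away, within the allowance. The 52 steps counted do not include this step.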